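`COc1cccc[n:2]1.CCC[CH2:1][Cl:8]`

The reacting nitrogen, N2, is the ring nitrogen of a six-membered ring, and the ring carbon beside it carries a methoxy group. The reacting carbon, C1, is the end methylene of a butyl chain; it holds Cl8 and a propyl group. Drawn out, the step is `COc1cccc[n:2]1.CCC[CH2:1][Cl:8]>>CCC[CH2:1][n+:2]1ccccc1OC.[Cl-:8]`. N2-C1 forms and C1-Cl8 breaks. Both molecules on the left are uncharged, and the right side has a positive ring nitrogen and a free chloride ion. As drawn, from left to right, this step is a Menshutkin-type alkylation of an azine at nitrogen by an alkyl halide.

What would a chemist make of this from the drawing alone? The forecaster reasoned that a primary chloride should leave the carbon fairly open to attack. It thought chloride was a moderate leaving group. The propyl group on C1 should raise the barrier somewhat over a bare methyl. The methoxy group should push electron density into the ring but should also draw on the N2 lone pair from the carbon next door. The forecaster argued that its bulk would get in the way of the incoming carbon. It concluded that this nitrogen should be a poorer nucleophile than that of plain pyridine. The barrier should then stand clearly above that of a simple pyridine with a methyl halide. For the overall energy, the forecaster reasoned that the strong new carbon-nitrogen bond and well-solvated ions should carry the step downhill. The butyl chain beside the methoxy group and the cost of separating charge should keep the release in check.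

Now to the height of the climb. Unless something else is named, an energy here is an electronic energy at ωB97M-V/def2-TZVP on geometries from B3LYP-D3(BJ)/ma-def2-SVP (with p functions on hydrogen) in a conductor-like polarizable continuum model of acetonitrile, and a barrier is counted from the separated molecules; the geometries were optimised in that medium too. The calculation gives a 21.0 kcal/mol barrier in electronic energy above the separated molecules at ωB97M-V/def2-TZVP//B3LYP-D3(BJ)/ma-def2-SVP (with p functions on hydrogen) in a conductor-like polarizable continuum model of acetonitrile. The blind forecast of 29.0 kcal/mol for the barrier in electronic energy above the separated molecules at ωB97M-V/def2-TZVP//B3LYP-D3(BJ)/ma-def2-SVP (with p functions on hydrogen) in a conductor-like polarizable continuum model of acetonitrile lies 8.0 kcal/mol over the calculated value.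

That figure is one of several that describe the same saddle point. With zero-point energy in the count, the saddle point has a 21.2 kcal/mol barrier in electronic energy with zero-point energy above the separated molecules at ωB97M-V/def2-TZVP//B3LYP-D3(BJ)/ma-def2-SVP (with p functions on hydrogen) in a conductor-like polarizable continuum model of acetonitrile. Enthalpy brings a 21.5 kcal/mol barrier in enthalpy above the separated molecules at ωB97M-V/def2-TZVP//B3LYP-D3(BJ)/ma-def2-SVP (with p functions on hydrogen) in a conductor-like polarizable continuum model of acetonitrile. The harmonic treatment yields a 31.8 kcal/mol barrier in free energy (harmonic, 1 atm) above the separated molecules at ωB97M-V/def2-TZVP//B3LYP-D3(BJ)/ma-def2-SVP (with p functions on hydrogen) in a conductor-like polarizable continuum model of acetonitrile. Going from electronic energy to free energy (harmonic, 1 atm) at B3LYP-D3(BJ)/ma-def2-SVP (with p functions on hydrogen) in a conductor-like polarizable continuum model of acetonitrile raises the barrier, counted from the separated molecules, by 10.8 kcal/mol. Grimme's handling of the low modes yields a 33.6 kcal/mol barrier in free energy (low modes after Grimme, 1 atm) above the separated molecules at ωB97M-V/def2-TZVP//B3LYP-D3(BJ)/ma-def2-SVP (with p functions on hydrogen) in a conductor-like polarizable continuum model of acetonitrile.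

The standard state of a free energy for dissolved molecules is the reference concentration or pressure at which every species is counted. Switching that reference for the harmonic treatment brings a 29.9 kcal/mol barrier in free energy (harmonic, 1 M) above the separated molecules at ωB97M-V/def2-TZVP//B3LYP-D3(BJ)/ma-def2-SVP (with p functions on hydrogen) in a conductor-like polarizable continuum model of acetonitrile. The same switch with Grimme's low modes brings a 31.7 kcal/mol barrier in free energy (low modes after Grimme, 1 M) above the separated molecules at ωB97M-V/def2-TZVP//B3LYP-D3(BJ)/ma-def2-SVP (with p functions on hydrogen) in a conductor-like polarizable continuum model of acetonitrile.

What remains is where the step leads. The calculation finds a reaction energy of -9.3 kcal/mol in electronic energy between the separate, relaxed molecules of the two sides at ωB97M-V/def2-TZVP//B3LYP-D3(BJ)/ma-def2-SVP (with p functions on hydrogen) in a conductor-like polarizable continuum model of acetonitrile. The blind forecast of -6.0 kcal/mol for the reaction energy in electronic energy between the separate, relaxed molecules of the two sides at ωB97M-V/def2-TZVP//B3LYP-D3(BJ)/ma-def2-SVP (with p functions on hydrogen) in a conductor-like polarizable continuum model of acetonitrile lies 3.3 kcal/mol over the calculated value. The path ends with a reaction energy of -10.6 kcal/mol in electronic energy between the minima at the two ends of the path at ωB97M-V/def2-TZVP//B3LYP-D3(BJ)/ma-def2-SVP (with p functions on hydrogen) in a conductor-like polarizable continuum model of acetonitrile. It also shows a reaction energy of -18.1 kcal/mol in electronic energy between the minima at the two ends of the path at B3LYP-D3(BJ)/ma-def2-SVP (with p functions on hydrogen) in a conductor-like polarizable continuum model of acetonitrile.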